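Which bonds have to be made and broken between the labelled atoms in `Fc1ccc([N:4]=[N+:6]=[N-:1])cc1.C[C:3]#[C:2]CO>>C[c:3]1[n:4](-c2ccc(F)cc2)[n:6][n:1][c:2]1CO`, and what stands at each reacting atom as drawn? The step drawn here, read from left to right, is a 1,3-dipolar cycloaddition of an azide to an alkyne. Two bonds form: N4-C3 and N1-C2. Three multiple bonds are drawn otherwise on the right: C3-C2 is a triple bond in the alkyne, N4-N6 and N6-N1 are double bonds in the azide, and all three stand as ring bonds in the product. The first molecule is an aryl azide: a benzene ring is bonded to N4 of the chain N4, N6, N1 and carries a fluorine atom at the para position. In that chain N6 has a formal positive charge and the terminal N1 a formal negative charge. The second molecule is an internal alkyne with a hydroxyl group at one end of its four-carbon chain: C3 bears a methyl group and C2 bears a hydroxymethyl group. Neither alkyne carbon bears a hydrogen. The product is drawn without formal charges and has a five-membered ring of three nitrogen and two carbon atoms, in the order C3, N4, N6, N1, C2. The fluorophenyl ring on N4 and the methyl group on C3 stand on neighbouring ring atoms, and the hydroxymethyl group on C2 stands next to N1, which carries no substituent. The barriers told here are electronic energies, all at B3LYP-D3(BJ)/def2-SVP; the zero of every barrier is the separated molecules; a solvent model enters by single points alone, on the geometries optimised in the gas phase. This step's barrier is 12.5 kcal/mol in the gas phase and 15.1 kcal/mol in a conductor-like polarizable continuum model of acetonitrile: a change of +2.6 kcal/mol. In the class as counted, 486 steps, a median shift of +2.0 kcal/mol is found, and a span of +1.0 kcal/mol to +3.1 kcal/mol for eight of ten; this step, itself counted, lies within that span. With a further step of the class in view, add 2.0 kcal/mol to the value in the gas phase, and the result estimates that step's barrier in the conductor-like model of acetonitrile; the margin on that is 1.1 kcal/mol (so far does the span reach from its median); the margin takes up the spread of the shift: how near a continuum model comes to a real solvent is another matter; at 1.1 kcal/mol the margin is over half of the median's 2.0 kcal/mol: the rule says which way the barrier shifts rather than how far. Worked through for this step, 12.5 kcal/mol plus 2.0 kcal/mol equals 14.5 kcal/mol, beside 15.1 kcal/mol computed in the conductor-like model of acetonitrile, a distance of 0.6 kcal/mol, inside the margin; without the 2.0 kcal/mol of the rule the gap is 2.6 kcal/mol.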